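Reading `C[C:7]#[C:5][CH2:3][N@@+:6](C)(c1ccccc1)[O-:2]>>C[C:7](=[C:5]=[CH2:3])[O:2][N:6](C)c1ccccc1` as a scheme, I look for what has to be made and broken: C7-O2 forms and C3-N6 breaks. In the reactant O2 carries the negative charge and is bonded to N6, which carries the positive charge along with a methyl and a phenyl group. C7 is the alkyne carbon that bears the other methyl group, and C3 is the methylene carbon between N6 and the triple bond. The carbon chain changes as well: C5-C3 gains double-bond character, and C7-C5 is drawn triple on the left and double on the right. O2 is bonded to N6 on both sides of the arrow. As drawn, from left to right, this step is a [2,3] shift of propargylamine N-oxides to O-allenyl hydroxylamines.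

For anyone planning this step, two things are open. How high is the barrier, and how far does that figure differ from one level of theory to another? And what does each level say about the reaction energy? The saddle point and the minima on both sides were optimised at B3LYP-D3(BJ)/def2-SVP, and every other level here is a single point on those structures.

For the energies, what follows is electronic energy at B3LYP-D3(BJ)/def2-SVP in the gas phase, with each barrier counted from the reactant at its lowest located minimum, wherever nothing else is named. On its own structures, the calculation arrives at a barrier that comes to 11.7 kcal/mol in electronic energy above the reactant at its lowest located minimum at B3LYP-D3(BJ)/def2-SVP in the gas phase. Across the whole step it shows a reaction energy of -23.2 kcal/mol in electronic energy between the reactant and the product, each at its lowest located minimum at B3LYP-D3(BJ)/def2-SVP in the gas phase.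

The single points at M06-2X/def2-TZVP come next, and they yield a barrier that comes to 21.5 kcal/mol in electronic energy above the reactant at its lowest located minimum at M06-2X/def2-TZVP//B3LYP-D3(BJ)/def2-SVP in the gas phase. With B3LYP-D3(BJ)/def2-SVP as the reference, M06-2X/def2-TZVP//B3LYP-D3(BJ)/def2-SVP gives a barrier, counted from the reactant at its lowest located minimum, that is 9.8 kcal/mol higher, in electronic energy in the gas phase. For the whole step that calculation gives a reaction energy of -15.8 kcal/mol in electronic energy between the reactant and the product, each at its lowest located minimum at M06-2X/def2-TZVP//B3LYP-D3(BJ)/def2-SVP in the gas phase.

Then come the single points at PBE0-D3(BJ)/def2-TZVP, which yield a barrier that comes to 15.8 kcal/mol in electronic energy above the reactant at its lowest located minimum at PBE0-D3(BJ)/def2-TZVP//B3LYP-D3(BJ)/def2-SVP in the gas phase. For the whole step they give a reaction energy of -18.6 kcal/mol in electronic energy between the reactant and the product, each at its lowest located minimum at PBE0-D3(BJ)/def2-TZVP//B3LYP-D3(BJ)/def2-SVP in the gas phase. With B3LYP-D3(BJ)/def2-SVP as the reference, PBE0-D3(BJ)/def2-TZVP//B3LYP-D3(BJ)/def2-SVP gives a barrier, counted from the reactant at its lowest located minimum, that is 4.1 kcal/mol higher, in electronic energy in the gas phase.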